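How high is the barrier of this step, and which number am I supposed to quote for it?

Start with the bonds to be made and broken, in the step as drawn: `CC/[CH:6]=[CH:2]/[CH+][C:7](C(F)(F)F)=[CH2:5]>>CC[C@H:6]1[CH2:5][C+:7](C(F)(F)F)C=[CH:2]1`. C5-C6 is the new bond. C5-C7 drops to a single bond. C2-C6 drops to a single bond. The bond from C2 to the carbon between C2 and C7 rises to a double bond. No bond breaks outright in the drawing. The product carries a five-membered ring. The formal positive charge stands on the carbon between C2 and C7 on the left, and on C7 on the right, the atom that carries the trifluoromethyl group.

The step drawn here, read from left to right, is a 4 pi electrocyclic ring closure of a pentadienyl cation.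

So let us ask three things. How high is the saddle point between these two structures? What happens to that number when the kind of energy changes? From which point is it counted?

What follows is electronic energy at ωB97M-V/def2-TZVP on geometries from B3LYP-D3(BJ)/def2-SVP in the gas phase wherever nothing else is named, with each barrier counted from the reactant at its lowest located minimum. On that footing the step has a barrier of 13.3 kcal/mol in electronic energy above the reactant at its lowest located minimum at ωB97M-V/def2-TZVP//B3LYP-D3(BJ)/def2-SVP in the gas phase.

Now go from one kind of energy to the next. Zero-point energy enters with a barrier of 12.7 kcal/mol in electronic energy with zero-point energy above the reactant at its lowest located minimum at ωB97M-V/def2-TZVP//B3LYP-D3(BJ)/def2-SVP in the gas phase. Going from electronic energy to electronic energy with zero-point energy at B3LYP-D3(BJ)/def2-SVP in the gas phase moves the barrier, counted from the reactant at its lowest located minimum, by 0.6 kcal/mol, which counts as about the same.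

The enthalpy of activation is the enthalpy of the saddle point minus the enthalpy of the reactant. For this step the calculation arrives at a barrier of 12.1 kcal/mol in enthalpy above the reactant at its lowest located minimum at ωB97M-V/def2-TZVP//B3LYP-D3(BJ)/def2-SVP in the gas phase. Going from electronic energy to enthalpy at B3LYP-D3(BJ)/def2-SVP in the gas phase lowers the barrier, counted from the reactant at its lowest located minimum, by 1.2 kcal/mol.

Free energy comes next, with a barrier of 13.0 kcal/mol in free energy (harmonic, 1 atm) above the reactant at its lowest located minimum at ωB97M-V/def2-TZVP//B3LYP-D3(BJ)/def2-SVP in the gas phase. Going from electronic energy to free energy (harmonic, 1 atm) at B3LYP-D3(BJ)/def2-SVP in the gas phase moves the barrier, counted from the reactant at its lowest located minimum, by 0.3 kcal/mol, which counts as about the same.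

The treatment of the low modes is the next choice, and it brings a barrier of 13.2 kcal/mol in free energy (low modes after Grimme, 1 atm) above the reactant at its lowest located minimum at ωB97M-V/def2-TZVP//B3LYP-D3(BJ)/def2-SVP in the gas phase. Going from electronic energy to free energy (low modes after Grimme, 1 atm) at B3LYP-D3(BJ)/def2-SVP in the gas phase moves the barrier, counted from the reactant at its lowest located minimum, by 0.1 kcal/mol, which counts as about the same.

The standard state remains. The harmonic treatment brings a barrier of 13.0 kcal/mol in free energy (harmonic, 1 M) above the reactant at its lowest located minimum at ωB97M-V/def2-TZVP//B3LYP-D3(BJ)/def2-SVP in the gas phase. The low-mode treatment brings a barrier of 13.2 kcal/mol in free energy (low modes after Grimme, 1 M) above the reactant at its lowest located minimum at ωB97M-V/def2-TZVP//B3LYP-D3(BJ)/def2-SVP in the gas phase.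

Now the starting point of the count. Every barrier so far starts from the reactant at its lowest located minimum. The path itself begins at a minimum of its own, at its reactant end. Counted from there, the step has a barrier of 6.6 kcal/mol in electronic energy above the minimum at the reactant end of the path at ωB97M-V/def2-TZVP//B3LYP-D3(BJ)/def2-SVP in the gas phase.

Where does the step lead? The path shows a reaction energy in electronic energy between the minima at the two ends of the path at B3LYP-D3(BJ)/def2-SVP in the gas phase that comes to -12.4 kcal/mol. The step has a reaction energy in electronic energy between the minima at the two ends of the path at ωB97M-V/def2-TZVP//B3LYP-D3(BJ)/def2-SVP in the gas phase that comes to -16.1 kcal/mol.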